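The methoxy member: `Clc1cccc([C:6]#[N+:1][O-:5])c1.CO[C:4]#[CH:2]>>CO[c:4]1[c:6](-c2cccc(Cl)c2)[n:1][o:5][cH:2]1`. The methyl member: `Clc1cccc([C:6]#[N+:1][O-:5])c1.C[C:4]#[CH:2]>>C[c:4]1[c:6](-c2cccc(Cl)c2)[n:1][o:5][cH:2]1`. Each of the two reactions drawn here, read from left to right, is a 1,3-dipolar cycloaddition of a nitrile oxide to an alkyne.

The nitrile oxide is the same molecule in the methoxy member and the methyl member: a benzene ring with a chlorine meta to C6, C6 joined to N1 by a triple bond, and N1 joined to O5 by a single bond, with a formal positive charge on N1 and a formal negative charge on O5. The partner in each member is a terminal alkyne, with the triple bond C4-C2 and a hydrogen on C2. In both reactions two bonds form, C6-C4 and O5-C2, and the drawing shows no bond that breaks: C6-N1 and C4-C2 each remain as bonds of the new ring, and N1-O5 is a ring bond as well. The one group that is changed is the substituent on C4: a methoxy group, attached through its oxygen, in the methoxy member, and a methyl group in the methyl member. It sits directly on C4, an atom that gains a bond, the alkyne carbon that joins C6. The products are isoxazoles, five-membered rings running O5, N1, C6, C4, C2, with the chlorophenyl ring on C6, the changed group on C4 and the hydrogen on C2.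

One set of geometries, from the gas phase, serves both media; both members' barriers are counted from the separated molecules; no lower barrier is named where the two lie within 1.0 kcal/mol; all barriers here are electronic energies from one level, B3LYP-D3(BJ)/def2-SVP. In the gas phase the calculation gives 11.0 kcal/mol for the methoxy member and 13.1 kcal/mol for the methyl member; the methoxy member's is the lower by 2.1 kcal/mol. The barriers in a conductor-like polarizable continuum model of acetonitrile are 13.9 kcal/mol for the methoxy member and 14.7 kcal/mol for the methyl member; at 0.8 kcal/mol apart the two are too close to call. The barriers move by +2.9 kcal/mol for the methoxy member and by +1.6 kcal/mol for the methyl member between the gas phase and the conductor-like model of acetonitrile: the gap (the methyl member's barrier less the methoxy member's) goes from +2.1 kcal/mol to +0.8 kcal/mol and so moves by 1.3 kcal/mol. Over 244 counted pairs, made of 171 reactions of this class, a barrier's move has a median size of 2.0 kcal/mol, a gap's move one of 0.4 kcal/mol, and eight of ten gaps move by no more than 0.9 kcal/mol; of the 130 pairs whose gap is called in the gas phase, the order in the conductor-like model of acetonitrile is the same in 107, the reverse in none and too close to call in 23; this pair is one of those counted. For a further pair of this class, the gap in the gas phase carries over to the conductor-like model of acetonitrile as it is, within 0.9 kcal/mol in eight cases of ten; a single barrier is another matter: its median move, 2.0 kcal/mol, is at least twice the gap's, 0.4 kcal/mol; these numbers leave aside how near the continuum model comes to the truth. Here the gap moves by 1.3 kcal/mol, which is beyond the allowance of 0.9 kcal/mol; and the order that is called in the gas phase cannot be called in the conductor-like model of acetonitrile.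

How often such an estimate holds was counted on some computed cases of the class; for further cases it may hold less often.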